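`CCOC(=O)[C:6]#[N+:3][O-:7].CC(=O)[C:9]#[CH:2]`

Ring first. Five atoms make it up: C6, N3 and O7 from one molecule, C9 and C2 from the other. Here is the step as drawn: `CCOC(=O)[C:6]#[N+:3][O-:7].CC(=O)[C:9]#[CH:2]>>CCOC(=O)[c:6]1[n:3][o:7][c:9](C(C)=O)[cH:2]1`. The step drawn here, read from left to right, is a 1,3-dipolar cycloaddition of a nitrile oxide to an alkyne.

I read the left side now. In the nitrile oxide, C6 carries the ester group and is triple-bonded to N3. N3 carries the positive charge and O7 the negative one. The three atoms form a chain, with C6 and O7 as its two ends. In the alkyne, C9 and C2 share the triple bond. C9 carries the acetyl group and C2 carries the hydrogen.

Now the right side. The same five atoms stand in one ring. N3 sits between C6 and O7. C2, still with its hydrogen, sits next to C6. C9, still with its acetyl group, sits next to O7. The ester group stays on C6. That settles the list of new bonds. C6-C2 forms. O7-C9 forms. Each one joins an end of the chain to an end of the triple bond, and one ring closes. I commit to that list and follow the path from the reactant end. What is open I take one question at a time.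

I need a convention for the numbers. What follows is electronic energy at B3LYP-D3(BJ)/def2-SVP in the gas phase, with each barrier counted from the complex of the two partners, wherever nothing else is named. By bond order is meant the Wiberg bond order in the IAO basis, by charge the IAO charge.

My eye goes to C6-C2 and O7-C9. 3% into the stretch of the path in which the bonds change, the electronic energy at B3LYP-D3(BJ)/def2-SVP in the gas phase stands at 7.6 kcal/mol above the complex of the two partners; C6-C2 is 2.41 Å long (bond order 0.10), O7-C9 is 2.69 Å long (0.05).

How high is the barrier? For this climb the calculation finds a 10.5 kcal/mol barrier at B3LYP-D3(BJ)/def2-SVP in the gas phase, in electronic energy, above the complex of the two partners. Beside it stands a 13.8 kcal/mol barrier at ωB97M-V/def2-TZVP//B3LYP-D3(BJ)/def2-SVP in the gas phase, in electronic energy, above the complex of the two partners.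

Where does the transition state lie? The transition state lies at 19% of the stretch of the path in which the bonds change.

How far have the bond changes come there? Judged by how far the bond changes have come at the transition state, 17% on average (under 40% early, over 60% late), the transition state is early; the per cent of the stretch says where it lies on the way, which is another measure.

Do C6-C2 and O7-C9 change together or one after the other? Along the path C6-C2 changes before O7-C9.

Where does each of the two reach the midpoint of its change? C6-C2 reaches half of its change at 37% of the stretch of the path in which the bonds change, and O7-C9 reaches half of its change at 62% of that stretch.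

Once more I read C6-C2 and O7-C9. 98% into the stretch of the path in which the bonds change, the electronic energy at B3LYP-D3(BJ)/def2-SVP in the gas phase stands at 64.4 kcal/mol below the complex of the two partners; C6-C2 is 1.46 Å long (bond order 1.18), O7-C9 is 1.47 Å long (1.03).

The path goes on beyond the point at 98% of that stretch: the energy there is still 16.0 kcal/mol above the minimum at the product end of the path. The calculation assigns the step a -80.4 kcal/mol reaction energy at B3LYP-D3(BJ)/def2-SVP in the gas phase, in electronic energy, between the minima at the two ends of the path.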